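Start with what is drawn. The reactant `C/[N:5]=[C:9](/N)[C:3](=[O:8])[NH:7]O` has a central carbon, C9, that carries an amino group, a double bond to N5 and a single bond to the carbonyl carbon C3. N5 bears a methyl group. C3 is doubly bonded to O8 and singly bonded to N7, and N7 carries one hydrogen and a hydroxyl group. The reacting atoms N5, C9, C3 and N7 lie in a row along the chain, with N5 and N7 at its two ends.

In the product `C[N:5]([C:9](N)=[C:3]=[O:8])[NH:7]O` the nitrogen N7, with its hydrogen and hydroxyl group still attached, has moved across. N7-N5 forms. N7-C3 breaks. What stays on C3 is O8 on one side and C9 on the other: C3-C9 rises to a double bond, so C3 is now doubly bonded to both of its neighbours. C9-N5 drops to a single bond, and N5 ends up with three single bonds, to its methyl group, to C9 and to N7. At the saddle point the reacting atoms form a ring of four atoms, N5, C9, C3 and N7.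

For somebody who wants to know whether such a shift is within reach, the questions are plain ones. How high is the barrier? What does the product cost against the reactant? And how much does each number move when the same structures are handed to another level?

A word on conventions comes before any energy: the level is B3LYP-D3(BJ)/def2-SVP in the gas phase and the energies are given in electronic energy, unless something else is named; a barrier is counted from the minimum at the reactant end of the path.

For the climb to the four-membered saddle point the calculation finds a barrier of 84.3 kcal/mol in electronic energy above the minimum at the reactant end of the path at B3LYP-D3(BJ)/def2-SVP in the gas phase. The other end of the path comes out with a 51.7 kcal/mol reaction energy in electronic energy between the minima at the two ends of the path at B3LYP-D3(BJ)/def2-SVP in the gas phase.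

Now the same method with its dispersion term taken away. The single points there yield a barrier of 84.7 kcal/mol in electronic energy above the minimum at the reactant end of the path at B3LYP/def2-SVP//B3LYP-D3(BJ)/def2-SVP in the gas phase, and at B3LYP-D3(BJ)/def2-SVP, in electronic energy, the D3(BJ) dispersion term moves the barrier, counted from the minimum at the reactant end of the path, by 0.3 kcal/mol, which counts as about the same. The product end is given a 51.8 kcal/mol reaction energy in electronic energy between the minima at the two ends of the path at B3LYP/def2-SVP//B3LYP-D3(BJ)/def2-SVP in the gas phase.

Then comes the remaining level of the set. Here the computed result is a barrier of 87.6 kcal/mol in electronic energy above the minimum at the reactant end of the path at M06-2X/def2-TZVP//B3LYP-D3(BJ)/def2-SVP in the gas phase. The two minima are separated by a 49.8 kcal/mol reaction energy in electronic energy between the minima at the two ends of the path at M06-2X/def2-TZVP//B3LYP-D3(BJ)/def2-SVP in the gas phase. As for the shift against the level of the geometry, going from B3LYP-D3(BJ)/def2-SVP to M06-2X/def2-TZVP//B3LYP-D3(BJ)/def2-SVP, in electronic energy in the gas phase, raises the barrier, counted from the minimum at the reactant end of the path, by 3.3 kcal/mol.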